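`CC[C@@:3]1(c2ccccc2OC)[CH2:4][C:6](=O)[O:9]1>>CC[C:3](c1ccccc1OC)=[O:9].O=[C:6]=[CH2:4]`

`CCC(=O)[C@@:3]1(CC)[CH2:4][C:6](=O)[O:9]1>>CCC(=O)[C:3](CC)=[O:9].O=[C:6]=[CH2:4]`

The pair shown is made of two reactions of a single class: each time, from left to right as drawn, a [2+2] cycloreversion of a beta-lactone to a ketene and a carbonyl compound.

Both reactions have one molecule on the left-hand side, a four-membered ring of C3, C4, C6 and O9, with an ethyl group on C3 and a carbonyl oxygen on C6, and two molecules on the right-hand side. One of these two is the same in both reactions: ketene, in which C4 and C6 are joined and C6 carries its carbonyl oxygen. The other holds C3 and O9 as a new carbonyl group, with the ethyl group on C3. Of the ring bonds, two are gone on the right-hand side: C4-C3 breaks and O9-C6 breaks. Of the other two, C4-C6 rises to a double bond and C3-O9 rises to a double bond.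

The one group that differs between the members stands on C3, an atom whose bonds change, on both sides of each reaction. In the 2-methoxyphenyl member it is a benzene ring joined to C3 through one ring carbon; the methoxy group stands on the neighbouring ring carbon, further off from C3. On the right-hand side this member's product is a ketone, with C3 as the carbonyl carbon between the ethyl group and the 2-methoxyphenyl group. In the propanoyl member the group is joined to C3 through its own carbonyl carbon, which stands next to C3; its oxygen and its ethyl chain are further off. On the right-hand side this member's product has two carbonyl groups on neighbouring carbons, C3 and the propanoyl group's carbonyl carbon, each bearing an ethyl group.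

Both reaction energies are defined alike: the difference between the separate, relaxed molecules of the two sides, with the left-hand side subtracted; the reaction energies compared are electronic ones, from the single level B3LYP-D3(BJ)/def2-SVP; lower means further towards the negative; at 1.0 kcal/mol or less apart, two reaction energies are too close to call; reactants and products keep their gas-phase structures, and the solvent model is applied to these in a single-point calculation.

In the gas phase the reaction energy of the 2-methoxyphenyl member is 28.5 kcal/mol and that of the propanoyl member 29.8 kcal/mol; the 2-methoxyphenyl member's reaction energy is the lower of the two, by 1.3 kcal/mol.

The 2-methoxyphenyl member's reaction energy in a conductor-like polarizable continuum model of acetonitrile amounts to 28.1 kcal/mol, the propanoyl member's to 30.8 kcal/mol, so that the 2-methoxyphenyl member lies 2.7 kcal/mol lower.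

Subtracting the 2-methoxyphenyl member's reaction energy from the propanoyl member's gives the energy of a formal exchange: the propanoyl member's reaction forwards, the 2-methoxyphenyl member's backwards.

Between the gas phase and the conductor-like model of acetonitrile the shifts in reaction energy are -0.4 kcal/mol for the 2-methoxyphenyl member, +1.0 kcal/mol for the propanoyl member; the difference was +1.3 kcal/mol and becomes +2.7 kcal/mol: a change of 1.4 kcal/mol.

Within the class (170 counted pairs from 138 reactions), the median sizes are 0.4 kcal/mol for the shift of a reaction energy and 0.5 kcal/mol for the change of a difference; in eight pairs out of ten the change stays at 1.0 kcal/mol or less; a lower member can be named in the gas phase in 136 pairs: in the conductor-like model of acetonitrile the same member is lower in 129, the other in none, and the call is too close in 7; this pair was itself counted for the class.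

In the case of one more pair from this class, the difference in the conductor-like model of acetonitrile can be put equal to the one in the gas phase, a rule that is off by 1.0 kcal/mol or less eight times out of ten; in 129 of the 136 ranked pairs the lower member stays the same; for a single reaction energy the median shift, 0.4 kcal/mol, is not above the 0.5 kcal/mol by which a difference changes; the counts compare one setting with the other and give no verdict on the continuum model.

This pair's own difference changes by 1.4 kcal/mol between the two settings, outside the rule's 1.0 kcal/mol; the 2-methoxyphenyl member stays the lower member, in the gas phase and in the conductor-like model of acetonitrile.

How often such an estimate holds was counted on some computed cases of the class; for further cases it may hold less often.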